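Look at the two molecules as drawn before you think of any energy. The diene `CO[C:5]1=[CH:7][CH:6]=[CH:8]C1` is a five-membered ring, and its methoxy group sits on C5, one end of the diene. The other end, C8, bears only hydrogen. In `[CH2:4]=[CH:1]C#N` the cyano group sits on C1, and C4 is a plain methylene end. Which bonds must change? C5-C1 forms and C8-C4 forms, while C7-C6 rises to a double bond and C5-C7, C6-C8 and C1-C4 drop to single bonds. The product `CO[C@@]12C=C[C@@H](C[C@H]1C#N)C2` is bicyclic, with the cyano-bearing carbon next to the methoxy-bearing bridgehead. At the transition state the reacting atoms form a ring of six atoms, and the approach is endo.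

How high would you put the barrier from the structures alone? The forecaster reasoned that a cyclic diene is already locked in the reactive shape. It reasoned that the methoxy group should act as a donor and the cyano group as an acceptor, and that this pairing should bring the barrier below that of the unsubstituted diene. For the reaction energy, the forecaster argued that trading two pi bonds for two sigma bonds should release much energy. It thought that the lost conjugation between the oxygen and the diene would take a small part of that back.

Now you need a convention: energies are given in electronic energy at ωB97M-V/def2-TZVP//B3LYP-D3(BJ)/def2-SVP in the gas phase, unless something else is named, and a barrier is counted from the separated molecules. For this saddle point the calculation finds an 11.7 kcal/mol barrier in electronic energy above the separated molecules at ωB97M-V/def2-TZVP//B3LYP-D3(BJ)/def2-SVP in the gas phase. On the height of the climb, the blind forecast of 14.0 kcal/mol for the barrier in electronic energy above the separated molecules at ωB97M-V/def2-TZVP//B3LYP-D3(BJ)/def2-SVP in the gas phase lies 2.3 kcal/mol over the calculated value. Across the whole step you have a reaction energy in electronic energy between the separate, relaxed molecules of the two sides at ωB97M-V/def2-TZVP//B3LYP-D3(BJ)/def2-SVP in the gas phase that comes to -28.7 kcal/mol. The blind forecast of -30.0 kcal/mol for the reaction energy in electronic energy between the separate, relaxed molecules of the two sides at ωB97M-V/def2-TZVP//B3LYP-D3(BJ)/def2-SVP in the gas phase lies 1.3 kcal/mol under the calculated value and counts as a hit.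

Is that one barrier the only number you can quote for this saddle point? Change the level, and keeping the structures of the saddle point and of the minima on both sides as B3LYP-D3(BJ)/def2-SVP gave them, the barrier in electronic energy above the separated molecules in the gas phase is 5.8 kcal/mol at B3LYP-D3(BJ)/def2-SVP, 14.3 kcal/mol at B3LYP/6-31G(d), 5.0 kcal/mol at B3LYP-D3(BJ)/6-31G(d), 3.1 kcal/mol at PBE0-D3(BJ)/def2-SVP and 11.7 kcal/mol at ωB97M-V/def2-TZVP. Take the shifts one at a time: set against B3LYP-D3(BJ)/def2-SVP, B3LYP/6-31G(d)//B3LYP-D3(BJ)/def2-SVP raises the barrier, counted from the separated molecules, by 8.5 kcal/mol, both in electronic energy in the gas phase. With the next level, set against B3LYP-D3(BJ)/def2-SVP, B3LYP-D3(BJ)/6-31G(d)//B3LYP-D3(BJ)/def2-SVP moves the barrier, counted from the separated molecules, by 0.8 kcal/mol, which counts as about the same, both in electronic energy in the gas phase. And for the other functional, set against B3LYP-D3(BJ)/def2-SVP, PBE0-D3(BJ)/def2-SVP//B3LYP-D3(BJ)/def2-SVP lowers the barrier, counted from the separated molecules, by 2.8 kcal/mol, both in electronic energy in the gas phase.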